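To make and break, in `N[CH2:3][CH:7]=O.C=[CH:2][NH2:8]>>C=[CH:2][CH2:3]N.O=[CH:7][NH2:8]`: C3-C2 and C7-N8 are the new bonds, while C3-C7 and N8-C2 are lost. Its class: steps of two public data sets, computed anew, in which bonds between the same elements form, break and change their order in the same pattern.

One reactant, `N[CH2:3][CH:7]=O`, is aminoacetaldehyde, a two-carbon chain with an amino group at one end and an aldehyde group at the other. C3 is the methylene carbon: it bears two hydrogens and the amino nitrogen, which has no label, and none of that nitrogen's bonds changes. C7 is the aldehyde carbon: it bears one hydrogen and a double bond to oxygen, and C3 is its sole carbon neighbour. The other reactant, `C=[CH:2][NH2:8]`, is vinylamine. C2 is the inner carbon of its carbon-carbon double bond: it bears one hydrogen, the unlabelled terminal methylene carbon and N8. N8 bears two hydrogens and C2.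

All four bonds that change are drawn as single bonds, one carbon-carbon and one carbon-nitrogen bond lost, one of each made. Each reactant loses one single bond, and the two fragments trade partners: C3 leaves C7 for C2, and N8 leaves C2 for C7. No hydrogen changes its atom, and the carbon-oxygen double bond at C7 and the carbon-carbon double bond at C2 stand on both sides of the arrow. At the saddle point the reacting atoms C2, C3, C7 and N8 form a ring of four atoms.

New in `C=[CH:2][CH2:3]N`, allylamine, is C3-C2: C2 now bears C3 where it bore N8, and C3 bears C2 where it bore C7. New in `[NH2:8][CH:7]=O`, formamide, is C7-N8: C7 now bears N8 where it bore C3, and N8 bears C7 where it bore C2.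

Electronic energies in the gas phase, barriers from the separated molecules; both levels on geometries from B3LYP-D3(BJ)/def2-SVP. Between B3LYP/def2-SVP and B3LYP-D3(BJ)/def2-SVP this step's barrier moves by -6.3 kcal/mol: from 82.6 kcal/mol to 76.3 kcal/mol. The 34 steps of its class computed alike show -8.1 kcal/mol in the median for that change, eight of ten between -9.6 kcal/mol and -6.8 kcal/mol: this step lies over the upper end of that span. What to allow for on a next step of this class computed alike: 1.5 kcal/mol around the barrier at B3LYP/def2-SVP with the class's median added, as in eight of ten or more of these steps. On this step itself 82.6 kcal/mol with the median added gives 74.5 kcal/mol, 1.8 kcal/mol from the 76.3 kcal/mol at B3LYP-D3(BJ)/def2-SVP: outside that allowance; taken as it is, the barrier at B3LYP/def2-SVP misses that at B3LYP-D3(BJ)/def2-SVP by 6.3 kcal/mol; this step is itself among the 34 steps counted.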